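`CC(=O)O[CH2:7][CH2:8][Se@:4](C)=[O:9]`

Take H7-O9, H7-C7 and C8-Se4, the bonds you have to make and break in `CC(=O)O[CH2:7][CH2:8][Se@:4](C)=[O:9]>>CC(=O)O[CH:7]=[CH2:8].C[Se:4][OH:9]`. The step drawn here, read from left to right, is a selenoxide syn elimination. What is the starting molecule? It is the selenoxide `CC(=O)O[CH2:7][CH2:8][Se@:4](C)=[O:9]`: Se4 carries a methyl group, O9 and C8, and it is drawn as a stereocentre. C8 is a methylene group joined to Se4, and C7 is a methylene group joined to the ester oxygen of the acetate. Which way does the hydrogen travel? H7 leaves C7 and passes to O9: H7-O9 forms, H7-C7 breaks, and C8-Se4 breaks too. What do you get? You get vinyl acetate, `[CH2:8]=[CH:7]OC(C)=O`, where C7-C8 rises to a double bond, and `C[Se:4][OH:9]`, where Se4-O9 drops to a single bond. At the saddle point, H7, C7, C8, Se4 and O9 form a ring of five atoms. As its zero a barrier has the reactant at its lowest located minimum; the barriers told here are electronic energies, all at B3LYP-D3(BJ)/def2-SVP; every structure stays as optimised in the gas phase; a solvent model changes the energy alone. In the gas phase this step's barrier is 22.3 kcal/mol; in a conductor-like polarizable continuum model of toluene it is 24.5 kcal/mol: a change of +2.2 kcal/mol. With 134 steps of this class counted, this change of medium moves the barrier by +1.1 kcal/mol in the median; +0.4 kcal/mol to +1.5 kcal/mol covers eight of ten steps; this step, itself counted, lies above that span. As for a further step of this class, add 1.1 kcal/mol to its barrier in the gas phase to estimate the one in the conductor-like model of toluene; the margin that goes with the estimate is 0.7 kcal/mol, the span's greatest distance from the median; the margin tells how well the one medium's barrier can stand in for the other's, nothing on the continuum model's accuracy; the margin of this class is larger than half of its median shift (0.7 kcal/mol against 1.1 kcal/mol): in eight of ten counted steps the barrier shifts the same way, by +0.4 kcal/mol at one end and +1.5 kcal/mol at the other. Worked through for this step, 22.3 kcal/mol plus 1.1 kcal/mol equals 23.4 kcal/mol; the calculation in the conductor-like model of toluene gives 24.5 kcal/mol; the gap, 1.1 kcal/mol, lies outside the margin; with nothing added the gap would be 2.2 kcal/mol. On the same geometries the more reliable ωB97M-V/def2-TZVP gives this step a gas-phase barrier of 31.5 kcal/mol.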